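`C[C:11](C)([C:3]#[N:12])[C:9](N)=O>>C[C:11](C)=[C:3]=[N:12][C:9](N)=O` is the first reaction. In it C9-N12 forms and C9-C11 breaks. One bond is made and one is given up. All four named atoms are carbon or nitrogen.

`O[C@@H](CC[CH:6]=[O:7])[CH3:8]>>O[C@H]1CC[C@H:6]([OH:7])[CH2:8]1` is the second reaction. In it C8-C6 forms, O7-H8 forms and C8-H8 breaks. Two bonds are made and one is given up. The named atoms are two carbons, one oxygen and one hydrogen.

The starting molecule of the first reaction, `C[C:11](C)([C:3]#[N:12])[C:9](N)=O`, is built around the quaternary carbon C11. C11 carries two methyl groups, the cyano group made of C3 and N12, and a primary amide group whose carbonyl carbon is C9. C9 is bonded to its oxygen, to an amino group and to C11. The hydrogens sit on the two methyl groups and on the amino group. Counted off the drawing, there are eight bonds to hydrogen.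

What happens to this molecule is a shift of the carbamoyl group. C9 leaves C11 and arrives at N12, the nitrogen end of the cyano group. C11-C3 rises to a double bond. N12-C3 is drawn triple in the reactant and double in the product. At the transition state the reacting atoms C9, C11, C3 and N12 form a ring of four.

The product `C[C:11](C)=[C:3]=[N:12][C:9](N)=O` has a chain of two cumulated double bonds, a ketenimine unit. C11 is doubly bonded to C3, and C3 is doubly bonded to N12. N12 bears the carbonyl carbon C9, which now stands between two nitrogen atoms and its oxygen. The cyano group is gone. The two methyl groups and the amino group are untouched, and the molecule is still an open chain.

The starting molecule of the second reaction, `O[C@@H](CC[CH:6]=[O:7])[CH3:8]`, is an open chain of five carbon atoms. At one end stands the methyl carbon C8, at the other the aldehyde carbon C6 with its oxygen O7. Next to C8 comes a stereocentre that bears a hydroxyl group, and then two methylene groups lead on to C6. H8 is one of the three hydrogens on C8. The drawing has ten bonds to hydrogen: three on C8, one on the stereocentre, one in the hydroxyl group, four on the two methylene groups and one on C6.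

Here the two ends of the chain meet. C8 bonds to C6, and H8 passes from C8 to O7. C6-O7 drops to a single bond. At the transition state the reacting atoms C8, C6, O7 and H8 form a ring of four.

The product `O[C@H]1CC[C@H:6]([OH:7])[CH2:8]1` is a ring of five carbon atoms with two hydroxyl groups. One hydroxyl group was there from the start, and the other is made of O7 and H8. The aldehyde group is gone, the methyl group has become a ring methylene, and C6 is a new stereocentre.

The drawings show where the two reactions are alike. Each starting molecule is an open chain with one carbonyl group, and in each the changing bonds run round four atoms. They also show where the two part. In the first reaction the carbonyl group moves and is still there at the end, and in the second it is used up. The first reaction leaves an open chain, the second closes a carbon ring. Nitrogen appears in the first reaction alone, stereocentres in the second alone. What migrates is a carbon group in the first reaction and a single hydrogen atom in the second.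

Read side by side, one or more of the bonds that form or break in the second reaction end at a hydrogen atom, in the first reaction none does; both start from one molecule and end as one.

All barriers here stand at ωB97M-V/def2-TZVP on geometries from B3LYP-D3(BJ)/def2-SVP in the gas phase; each barrier is counted from the minimum at the reactant end of the path. Temperature 298.15 K; zero-point and thermal terms from a frequency calculation at B3LYP-D3(BJ)/def2-SVP.

For the first reaction, in kcal/mol: 83.7 in electronic energy, 80.6 with zero-point energy, 81.0 as an enthalpy, 80.0 as a free energy (harmonic, 1 atm), 80.0 as a free energy (low modes after Grimme, 1 M). For the second reaction, in kcal/mol: 83.8 in electronic energy, 80.7 with zero-point energy, 80.0 as an enthalpy, 81.7 as a free energy (harmonic, 1 atm), 81.4 as a free energy (low modes after Grimme, 1 M).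

A move of the standard state from 1 atm to 1 M changes neither free-energy barrier: one species goes in and one saddle point comes out in each reaction. The low modes' treatment after Grimme moves the first reaction's barrier by about 0.0 and the second's by about -0.2 kcal/mol in the last step, apart from the standard state.

With the carbamoyl shift set beside the ring closure, the two barriers, within 1.0 kcal/mol of each other in electronic energy, lie 1.4 kcal/mol apart in free energy (low modes after Grimme, 1 M), the second reaction's the higher.

Carbon migrates in one drawing and hydrogen in the other, and zero-point energy shifts the first reaction's barrier by -3.1 and the second's by -3.1 kcal/mol: the two steps are about the same. C8-H8 breaks on the way to the ring, and in the calculation the first reaction has eight modes above 2,500 cm-1 in the reactant and eight at the saddle point; the second has ten and nine; in both the first count equals the number of bonds to hydrogen atoms. Sorted along the computed spectrum, of the two zero-point steps the modes above 2,500 cm-1 give -0.5 in the first reaction and -4.3 kcal/mol in the second, 3.8 kcal/mol apart, the lower in the second reaction; all other modes together give -2.6 in the first and +1.2 kcal/mol in the second. Beyond the two drawings, in 79 of 100 pairs of this kind the zero-point step is the lower where a hydrogen is among the atoms whose bonds form or break; in this pair the two steps are about the same.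

The carbamoyl shift has computed relatives: -3.1 kcal/mol is the first reaction's zero-point step; the 2,894 reactions from one molecule with no hydrogen among the atoms whose bonds form or break, whose changing bonds close a ring of four, have a median of -1.9, with the first tenth at -3.3 and the last at -0.8 kcal/mol: it lies between the two tenths. Likewise for the hydrogen that goes from C8 to O7: among the 345 reactions from one molecule, where a hydrogen goes from carbon to oxygen, the zero-point step has a median of -4.1 and its first and last tenth at -5.2 and -2.9 kcal/mol: the second reaction's, -3.1 kcal/mol, lies between these two tenths.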